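`C=C[N:5]=[N+:2]=[N-:7].NC(=O)[CH:6]=[CH2:4]`

The bonds to be made are N5-C4 and N7-C6, and the reaction that calls for them is `C=C[N:5]=[N+:2]=[N-:7].NC(=O)[CH:6]=[CH2:4]>>C=C[N:5]1[N:2]=[N:7][C@H:6](C(N)=O)[CH2:4]1`. The step drawn here, read from left to right, is a 1,3-dipolar cycloaddition of an azide to an alkene.

The azide is vinyl azide, `C=C[N:5]=[N+:2]=[N-:7]`: a chain of three nitrogens, N5, N2 and N7, with the vinyl group on N5, a formal plus charge on N2 and a formal minus charge on N7. The alkene is acrylamide, `[CH2:4]=[CH:6]C(N)=O`, whose double bond joins C4, a methylene end with two hydrogens, to C6, which carries one hydrogen and the amide group. Of the two ways to join these ends, the one drawn puts the amide-bearing carbon on the terminal nitrogen N7. No bond breaks outright in the drawing: C4-C6 drops to a single bond, and N5-N2 drops to a single bond. The product, `C=C[N:5]1[CH2:4][C@@H:6](C(N)=O)[N:7]=[N:2]1`, is a ring of five atoms, N5, N2, N7, C6 and C4, and it carries neither formal charge. C6 is a stereocentre in that ring, drawn as one configuration.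

As its zero a barrier has the separated molecules; every structure stays as optimised in the gas phase; a solvent model changes the energy alone; the level is B3LYP-D3(BJ)/def2-SVP throughout, and the kind of energy is electronic. This step's barrier is 12.2 kcal/mol in a conductor-like polarizable continuum model of acetonitrile and 10.6 kcal/mol in the SMD (solvation model based on density) continuum model of acetonitrile; that makes a shift of -1.6 kcal/mol. In the class as counted, 647 steps, this change of model moves the barrier by -1.4 kcal/mol in the median; -1.7 kcal/mol to -1.0 kcal/mol covers eight of ten steps; this step is one of the counted; it lies within that span. As for a further step of this class, take 1.4 kcal/mol off the value in the conductor-like model of acetonitrile, and the result estimates that step's barrier in the SMD model of acetonitrile, in most cases within 0.4 kcal/mol, the span's greatest distance from the median; such a margin leaves each model's own error aside. With this step's own numbers the rule reads 12.2 kcal/mol less 1.4 kcal/mol, or 10.8 kcal/mol, while the SMD model of acetonitrile gives 10.6 kcal/mol, a distance of 0.2 kcal/mol, inside the margin; had nothing been taken off, 1.6 kcal/mol would lie between the two.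

How often such an estimate holds was counted on some computed cases of the class; for further cases it may hold less often.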